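Look at the structure with me, and begin where the forecaster began. The reactant is `C=[C:1]1[C:8](=O)[NH:5][C:9]1(C)C`, a ring of four atoms made of C1, C8, N5 and C9. The products are `C=[C:1]=[C:9](C)C` and `O=[C:8]=[NH:5]`. The bond C8-C1 breaks, and the bond C9-N5 breaks as well. C1 carries a methylene group outside the ring, C9 carries two methyl groups, and C8 carries the carbonyl oxygen.

What was the first thought? The forecaster reasoned that a ring of this kind with a heteroatom in it would not split evenly. It reasoned that the lone pair on nitrogen would push toward C8 while the link from nitrogen to C9 stretched. The forecaster argued that C9 could carry positive charge, since two methyl groups sit on it. From this it expected the link at C9 to be stretched much further at the saddle point than the link between C8 and C1.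

And the height of the climb? The forecaster thought that the ring's own tension and the two cumulated products would ease the cost. It reasoned that cutting a carbon-nitrogen bond and a carbon-carbon bond in one step would still be demanding, and that the forbidden-like character of the path would keep the barrier up. Where on the path would the saddle point sit? The forecaster argued that both bonds should be on their way before the products' stabilisation could be felt, and it expected a late transition state.

Now turn to the optimised structures, and take geometry before energy. How long are the two bonds to begin with? The calculation starts from a C8-C1 distance of 1.52 Å at the reactant end of the path and a C9-N5 distance of 1.49 Å. At the saddle point, where the reacting atoms form a ring of four atoms, you find a C8-C1 distance of 1.82 Å at the transition state. On this carbon-carbon bond, the forecast of 2.05 Å for C8-C1 was 0.23 Å too long. The other ring bond shows a C9-N5 distance of 2.50 Å. The forecast of 2.30 Å for C9-N5 was 0.20 Å too short.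

Lengths are one way of looking; bond orders are another. A word on terms for you: by bond order is meant the Wiberg bond order in the IAO basis, by charge the IAO charge, at B3LYP-D3(BJ)/def2-SVP. How far has each bond come? In the computed structure C8-C1 has made 47% of its change in bond order at the transition state, and C9-N5 has made 93% of its change in bond order. The two bonds that remain in the fragments come with a C9-C1 bond order of 1.35 and an N5-C8 bond order of 1.63. The two breaking bonds have made 70% of their change in bond order on average. As to the place of the saddle point on the path, the blind forecast that the transition state would be late holds: the saddle point is late.

Which motion carries the system over the top? The saddle point has a single imaginary frequency of 497i cm-1, and of the stretching of the two breaking bonds in the imaginary mode, C8-C1 makes up 86%.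

That leaves the energy, and you need a convention for it: the level is ωB97M-V/def2-TZVP//B3LYP-D3(BJ)/def2-SVP in the gas phase and the energies are given in electronic energy, unless something else is named; a barrier is counted from the minimum at the reactant end of the path. What lies at the far end? The two fragments come with a 19.5 kcal/mol reaction energy in electronic energy between the minima at the two ends of the path at ωB97M-V/def2-TZVP//B3LYP-D3(BJ)/def2-SVP in the gas phase. How high is the top? Other functionals on the same geometries put in a barrier of 52.6 kcal/mol in electronic energy above the minimum at the reactant end of the path at B3LYP-D3(BJ)/def2-SVP in the gas phase and a barrier of 54.1 kcal/mol in electronic energy above the minimum at the reactant end of the path at M06-2X/def2-TZVP//B3LYP-D3(BJ)/def2-SVP in the gas phase. The third functional puts in a barrier of 55.7 kcal/mol in electronic energy above the minimum at the reactant end of the path at ωB97M-V/def2-TZVP//B3LYP-D3(BJ)/def2-SVP in the gas phase. For the height, the blind forecast of 40.0 kcal/mol for the barrier in electronic energy above the minimum at the reactant end of the path at ωB97M-V/def2-TZVP//B3LYP-D3(BJ)/def2-SVP in the gas phase was 15.7 kcal/mol too low.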